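`C[CH2:5][OH:3].C[C:8](C)=[N:4]c1c(F)c(F)c(F)c(F)c1F`

I have two bonds to make, H5-C8 and H3-N4, and two to break, H5-C5 and O3-H3, in `C[CH2:5][OH:3].C[C:8](C)=[N:4]c1c(F)c(F)c(F)c(F)c1F>>C[CH:5]=[O:3].C[CH:8](C)[NH:4]c1c(F)c(F)c(F)c(F)c1F`. As drawn, from left to right, this step is an uncatalysed transfer of two hydrogens from an alcohol to an imine. I read the partners one at a time. The alcohol is `C[CH2:5][OH:3]`. C5 carries a methyl group, O3 and H5, plus one further hydrogen. H3 is bonded to O3. The imine is `C[C:8](C)=[N:4]c1c(F)c(F)c(F)c(F)c1F`. C8 carries two methyl groups and is double-bonded to N4. N4 also carries the fluorinated ring. That ring has six carbons and five fluorines. No bond to fluorine changes, and no carbon-carbon bond is made or lost.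

Now I trace the hydrogens. H5 has to leave C5 and end on C8. H3 has to leave O3 and end on N4. The alcohol gives up both hydrogens, and the imine takes both. C5-O3 rises to a double bond. C8-N4 drops to a single bond. I write the result down: `CC=O` from the alcohol and `CC(C)Nc1c(F)c(F)c(F)c(F)c1F` from the imine. That settles the drawing.

Three things stay open for me: the height of the climb, its place on the path, and the progress of the bonds at the top. For those I turn to the calculation. The level is B3LYP-D3(BJ)/def2-SVP in the gas phase, the energies are given in electronic energy and a barrier is counted from the complex of the two partners, unless something else is named. The bond orders are of Wiberg's kind, in the IAO basis and the charges are IAO charges.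

I start with H5-C8 and H3-N4 near the reactant end. At 3% of the stretch of the path in which the bonds change, the electronic energy at B3LYP-D3(BJ)/def2-SVP in the gas phase is 15.2 kcal/mol above the complex of the two partners, with H5-C8 at 1.91 Å (bond order 0.05), H3-N4 at 1.65 Å (0.14), H5-C5 at 1.10 Å (0.90), O3-H3 at 0.98 Å (0.73).

Now I go to the four heavy atoms in the middle of the action: C5, O3, C8 and N4. Where does the transition state lie? The transition state is reached at 48% of the stretch of the path in which the bonds change. How high is that point? The climb comes out as a barrier of 34.6 kcal/mol in electronic energy above the complex of the two partners at B3LYP-D3(BJ)/def2-SVP in the gas phase. Beside it stands a barrier of 40.8 kcal/mol in electronic energy above the complex of the two partners at ωB97M-V/def2-TZVP//B3LYP-D3(BJ)/def2-SVP in the gas phase. How far have the bond changes come there? Judged by how far the bond changes have come at the transition state, 50% on average (under 40% early, over 60% late), the transition state is central; the per cent of the stretch says where it lies on the way, which is another measure. The path has a single stage.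

Now the product side of the saddle point. I watch H5-C5 and O3-H3 there. At 74% of the stretch of the path in which the bonds change, the electronic energy at B3LYP-D3(BJ)/def2-SVP in the gas phase is 20.0 kcal/mol above the complex of the two partners, with H5-C8 at 1.13 Å (bond order 0.79), H3-N4 at 1.03 Å (0.78), H5-C5 at 1.67 Å (0.12), O3-H3 at 1.59 Å (0.11).

From the point at 74% of that stretch the energy has 22.3 kcal/mol yet to fall to the minimum at the product end of the path. The calculation gives a reaction energy that comes to -2.3 kcal/mol in electronic energy between the minima at the two ends of the path at B3LYP-D3(BJ)/def2-SVP in the gas phase.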